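The forecaster could see the two reactants, the product, the bonds that change, the level, the medium and what was asked, but no number of the calculation. The reaction as drawn is this: `C[C:7](=[O:3])[C:10](C1CCC1)=[C:5]=[O:6].C[C:9](C(F)(F)F)=[O:8]>>C[C:7]1=[C:10](C2CCC2)[C:5](=[O:6])[O:8][C@:9](C)(C(F)(F)F)[O:3]1`. The step drawn here, read from left to right, is a [4+2] cycloaddition of an alpha-oxoketene with a carbonyl compound to a 1,3-dioxin-4-one. Partner A is `C[C:7](=[O:3])[C:10](=[C:5]=[O:6])C1CCC1`, which bears O3, C5, O6, C7 and C10, and partner B is `C[C:9](=[O:8])C(F)(F)F`, which bears O8 and C9. Two bonds form, O3-C9 and C5-O8. Along the drawn path C7-C10 rises to a double bond, while O3-C7, C10-C5 and C9-O8 each drop to a single bond. C7 bears a methyl group and C10 a cyclobutyl group. C9 bears a methyl group and a trifluoromethyl group. The product is drawn with a six-membered ring.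

Three things have to be known: how high the barrier is, how long the two new bonds are at the transition state, and how far along the path that state lies. None of them can be read off a drawing, so a forecast can only argue its way toward them.

The forecaster reasoned that the chain from O3 through C7 and C10 to C5 would supply four atoms, and that the carbonyl of partner B would supply the other two. It argued that C5 should be strongly electrophilic, so that O8 could approach it readily. The forecaster expected C5-O8 to be comparatively short at the transition state. The forecaster judged O3-C9 to be the harder bond, with O3 a weak nucleophile; the trifluoromethyl group on C9 should still pull that bond along. It expected both bonds to be well on their way and neither to be finished, and it concluded that such a transition state would be central. The forecaster reasoned that partner A should be reactive and partner B a good partner, and that bending the ketene and pyramidalizing C9 would still cost energy. It guessed a value for the barrier above the complex from that balance.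

How high, then, and counted from where? Barriers are counted from the complex of the two partners; unless something else is named they are given in electronic energy, in the gas phase, at ωB97M-V/def2-TZVP//B3LYP-D3(BJ)/def2-SVP. In the calculation, the barrier in electronic energy above the complex of the two partners in the gas phase, always with the saddle point and the minima on both sides as optimised at B3LYP-D3(BJ)/def2-SVP, comes to 13.2 kcal/mol at B3LYP-D3(BJ)/def2-SVP, 11.6 kcal/mol at PBE0-D3(BJ)/def2-SVP, 12.0 kcal/mol at PBE0-D3(BJ)/def2-TZVP, 15.5 kcal/mol at ωB97X-D/def2-SVP and 15.5 kcal/mol at ωB97M-V/def2-TZVP. The blind forecast of 14.0 kcal/mol for the barrier in electronic energy above the complex of the two partners at ωB97M-V/def2-TZVP//B3LYP-D3(BJ)/def2-SVP in the gas phase was 1.5 kcal/mol too low, which counts as a hit.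

What about the far end of the path? The step comes out with a reaction energy of -23.2 kcal/mol in electronic energy between the minima at the two ends of the path at ωB97M-V/def2-TZVP//B3LYP-D3(BJ)/def2-SVP in the gas phase.

What goes into the climb at the saddle point? The calculation assigns partner A an electronic distortion energy of partner A of 15.6 kcal/mol at B3LYP-D3(BJ)/def2-SVP in the gas phase and partner B an electronic distortion energy of partner B of 5.6 kcal/mol at B3LYP-D3(BJ)/def2-SVP in the gas phase. Set against these stands an electronic interaction energy of -18.0 kcal/mol between the two distorted partners at the transition state at B3LYP-D3(BJ)/def2-SVP in the gas phase.

Which pair of frontier orbitals lies closer? The gap from the HOMO of partner A to the LUMO of partner B at B3LYP-D3(BJ)/def2-SVP, 5.0 eV, is smaller than the gap from the HOMO of partner B to the LUMO of partner A at B3LYP-D3(BJ)/def2-SVP, 6.5 eV. Does charge actually pass between the partners? By bond order is meant the Wiberg bond order in the IAO basis, by charge the IAO charge, at B3LYP-D3(BJ)/def2-SVP. Partner A has given up 0.04 e of charge at the transition state, and partner B has taken up 0.04 e of charge at the transition state.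

Now the geometry. How long is O3-C9 at the saddle point, and how long once the ring has closed? The closed ring carries an O3-C9 distance of 1.41 Å at the product end of the path, against an O3-C9 distance of 2.03 Å at the transition state. The forecast of 2.05 Å for O3-C9 was 0.02 Å too long, which counts as a hit.

The same two questions go to C5-O8. Here the closed ring has a C5-O8 distance of 1.38 Å at the product end of the path, against a C5-O8 distance of 2.06 Å at the transition state. The forecast of 1.80 Å for C5-O8 was 0.26 Å too short.

Distances alone leave one thing open: how far has the bonding itself come? The optimised saddle point has O3-C9 with a bond order of 0.25 and C5-O8 with a bond order of 0.22. In the chain of partner A the same structure shows C7-C10 with a bond order of 1.21, O3-C7 with a bond order of 1.57 and C10-C5 with a bond order of 1.42. O3-C9 stands at 26% of its change in bond order, and C5-O8 stands at 22% of its change in bond order. On average the two forming bonds stand at 24% of their change in bond order. The blind forecast that the transition state would be central does not hold: the saddle point is early.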